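`[H]/[N:7]=[C:5](/[O:4]C)[CH:2]=[CH2:3]`

C3-O4 has to form and O4-C5 has to break in this step: `[H]/[N:7]=[C:5](/[O:4]C)[CH:2]=[CH2:3]>>C[O:4][CH2:3][CH:2]=[C:5]=[NH:7]`. A carbon-oxygen bond forms, a carbon-oxygen bond breaks, a carbon-carbon single bond becomes a double bond and a carbon-carbon double bond becomes a single bond: this step and the other members of its class, steps that start from one molecule, taken from two public data sets and computed anew, share this pattern of bonds. The class takes in which changing bonds share an atom and leaves out all else in a structure; in size the members go up to 10 non-hydrogen atoms.

Note to self on the reactant: it is a methyl imidate carrying a vinyl group, one neutral molecule, with no formal charges anywhere in the drawing. C5 is the imidate carbon and has three neighbours: O4, which bears the methyl group; N7, which is double-bonded to C5 and bears one hydrogen; and C2, the inner carbon of the vinyl group. C2 has one hydrogen and a double bond to C3, the terminal methylene carbon. C3 and O4 are unbonded in the reactant, linked only through the chain C3, C2, C5, O4. The new C3-O4 bond ties the methoxy oxygen to that methylene end, and O4-C5 is lost. C3-C2 drops to a single bond and C2-C5 rises to a double bond. The product is a ketenimine: C5 now bears no oxygen and has two neighbours, C2 and N7, with a double bond to each, and C3 bears the methoxy group. At the saddle point C2, C3, O4 and C5 form a four-membered ring, and N7 lies outside it.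

Both barriers count from the minimum at the reactant end of the path, at B3LYP-D3(BJ)/def2-SVP in the gas phase, with geometries and harmonic frequencies of that level; in this class one molecule passes through the saddle point. No vibration is ever at rest; what all of them keep at absolute zero is the zero-point energy, and its change enters the barrier. This step's barrier: 73.4 kcal/mol in electronic energy, 70.9 kcal/mol with zero-point energy; the correction is -2.5 kcal/mol. 284 steps counted for the class: a median correction of -2.5 kcal/mol, four in five between -3.2 kcal/mol and -1.6 kcal/mol; this step's correction lies inside that range. For a further step of the class: its electronic barrier less 2.5 kcal/mol, margin 0.9 kcal/mol: enough in at least four of five counted steps. Here: 73.4 kcal/mol less 2.5 kcal/mol leaves 70.9 kcal/mol, against 70.9 kcal/mol computed: 0.0 kcal/mol apart, inside the margin.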